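At the reactant end of the path stands one bridged molecule, and the step as drawn takes it to two products: `COC(=O)[C@H]1[C@H]([N+](=O)[O-])[C@H:8]2[CH:7]=[N:2][C@@H:6]1[N:9]=[N:1]2>>COC(=O)[C@H]1[C@H]([N+](=O)[O-])[CH:8]=[CH:7][N:2]=[CH:6]1.[N:1]#[N:9]`. Its two bridgeheads are C6 and C8, each with one hydrogen, and three bridges run between them. One bridge is N9 and N1, joined by a double bond, with N9 on C6 and N1 on C8. A second is N2 and C7, also joined by a double bond, with N2 on C6 and C7 on C8. The third is a pair of saturated carbons: the one bearing the ester group is bonded to C6, the one bearing the nitro group to C8. Any two of the bridges close a six-membered ring.

The step drawn here, read from left to right, is a retro-Diels-Alder loss of dinitrogen from the bridged adduct of an azine and an alkene or allene.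

Two bonds break as drawn, C8-N1 and N9-C6. That frees N1 and N9 as dinitrogen, `[N:1]#[N:9]`. N1-N9 becomes the triple bond of that molecule. C8-C7 rises to a double bond, C6-N2 rises to a double bond, and N2-C7 drops to a single bond. The carbons with the ester and nitro groups keep their groups and stay in the remaining ring, `COC(=O)[C@@H]1C=NC=C[C@H]1[N+](=O)[O-]`. That ring has six atoms, five carbons and one nitrogen.

The drawing leaves the energies open, and the bond orders with them. Unless something else is named, an energy here is an electronic energy at B3LYP-D3(BJ)/def2-SVP in the gas phase and a barrier is counted from the minimum at the reactant end of the path. The bond orders are of Wiberg's kind, in the IAO basis. How long are C8-N1 and N9-C6 near the reactant end? In the calculation, 1% into the stretch of the path in which the bonds change, the electronic energy at B3LYP-D3(BJ)/def2-SVP in the gas phase stands at 1.3 kcal/mol above the minimum at the reactant end of the path; C8-N1 is 1.59 Å long (bond order 0.87), N9-C6 is 1.55 Å long (0.88).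

Where does the transition state lie? The transition state is reached at 25% of the stretch of the path in which the bonds change.

How far have the two breaking bonds come there? Early or late is judged here by the bond orders: on average the two breaking bonds have come 36% of their way at the transition state (early under 40%, late over 60%), which makes it early; the place on the way, in per cent of the stretch, is a second measure.

How high is that transition state? The calculation arrives at a 6.3 kcal/mol barrier in electronic energy above the minimum at the reactant end of the path at B3LYP-D3(BJ)/def2-SVP in the gas phase. Beside it stands a 9.7 kcal/mol barrier in electronic energy above the minimum at the reactant end of the path at ωB97M-V/def2-TZVP//B3LYP-D3(BJ)/def2-SVP in the gas phase. The path has a single stage.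

How long are C8-N1 and N9-C6 at the close of the stretch? On the computed path, 96% into the stretch of the path in which the bonds change, the electronic energy at B3LYP-D3(BJ)/def2-SVP in the gas phase stands at 22.5 kcal/mol below the minimum at the reactant end of the path; C8-N1 is 2.56 Å long (bond order 0.05), N9-C6 is 2.43 Å long (0.06). At 96% of that stretch the path is not yet at its end: the energy there lies 13.2 kcal/mol above the minimum at the product end of the path. The step as computed carries a reaction energy that comes to -35.7 kcal/mol in electronic energy between the minima at the two ends of the path at B3LYP-D3(BJ)/def2-SVP in the gas phase.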